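For the step `c1cc([C:2]#[N+:6][S-:4])ccc1C1CC1.C[CH:3]=[CH2:8]>>C[C@@H:3]1[C:2](c2ccc(C3CC3)cc2)=[N:6][S:4][CH2:8]1`, how high is the barrier, and how far does its value differ from level to level with the optimised structures held fixed?

Two bonds have to be made. C2-C3 closes between the carbon that carries the aryl ring and the alkene carbon that bears the methyl group, and S4-C8 closes between the terminal sulfur and the methylene end of the alkene. No bond is drawn as breaking. C3-C8 drops to a single bond, and C2-N6 drops to a double bond. S4 stays bonded to N6, and the atoms C2, N6, S4, C8 and C3 make up the five-membered ring of the product. The formal charges on N6 and S4 are gone in the product, which is drawn neutral.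

As drawn, from left to right, this step is a 1,3-dipolar cycloaddition of a nitrile sulfide to an alkene.

The saddle point and the minima on both sides were optimised at B3LYP-D3(BJ)/def2-SVP. Every other level in this answer is a single point on those structures. What barrier does each level give on them? What reaction energy does each give? And how far from the value at the geometry's own level does each barrier stand?

What follows is electronic energy at B3LYP-D3(BJ)/def2-SVP in the gas phase wherever nothing else is named, with each barrier counted from the separated molecules. Start at the geometry's own level, where the calculation gives a barrier in electronic energy above the separated molecules at B3LYP-D3(BJ)/def2-SVP in the gas phase that comes to 6.6 kcal/mol. The series of single points opens with a barrier in electronic energy above the separated molecules at B3LYP/6-31G(d)//B3LYP-D3(BJ)/def2-SVP in the gas phase that comes to 15.3 kcal/mol. Beside it stands a barrier in electronic energy above the separated molecules at B3LYP-D3(BJ)/6-31G(d)//B3LYP-D3(BJ)/def2-SVP in the gas phase that comes to 6.6 kcal/mol. Another functional enters with a barrier in electronic energy above the separated molecules at M06-2X/6-31G(d)//B3LYP-D3(BJ)/def2-SVP in the gas phase that comes to 10.4 kcal/mol. The same functional on another basis set brings a barrier in electronic energy above the separated molecules at M06-2X/def2-TZVP//B3LYP-D3(BJ)/def2-SVP in the gas phase that comes to 12.4 kcal/mol. The series of barriers closes with a barrier in electronic energy above the separated molecules at ωB97X-D/6-311+G(d,p)//B3LYP-D3(BJ)/def2-SVP in the gas phase that comes to 11.8 kcal/mol.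

Now the whole step, from the two starting molecules to the ring. The geometry's own level assigns it a -43.2 kcal/mol reaction energy in electronic energy between the separate, relaxed molecules of the two sides at B3LYP-D3(BJ)/def2-SVP in the gas phase. The first single point returns a -35.4 kcal/mol reaction energy in electronic energy between the separate, relaxed molecules of the two sides at B3LYP/6-31G(d)//B3LYP-D3(BJ)/def2-SVP in the gas phase. The second carries a -44.3 kcal/mol reaction energy in electronic energy between the separate, relaxed molecules of the two sides at B3LYP-D3(BJ)/6-31G(d)//B3LYP-D3(BJ)/def2-SVP in the gas phase. The third brings a -49.3 kcal/mol reaction energy in electronic energy between the separate, relaxed molecules of the two sides at M06-2X/6-31G(d)//B3LYP-D3(BJ)/def2-SVP in the gas phase. The fourth gives a -45.4 kcal/mol reaction energy in electronic energy between the separate, relaxed molecules of the two sides at M06-2X/def2-TZVP//B3LYP-D3(BJ)/def2-SVP in the gas phase. The series ends on a -48.2 kcal/mol reaction energy in electronic energy between the separate, relaxed molecules of the two sides at ωB97X-D/6-311+G(d,p)//B3LYP-D3(BJ)/def2-SVP in the gas phase.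

That leaves the distance of each barrier from the geometry's own level, in the same order of levels. To begin, set against B3LYP-D3(BJ)/def2-SVP, B3LYP/6-31G(d)//B3LYP-D3(BJ)/def2-SVP raises the barrier, counted from the separated molecules, by 8.6 kcal/mol, both in electronic energy in the gas phase. Next, set against B3LYP-D3(BJ)/def2-SVP, B3LYP-D3(BJ)/6-31G(d)//B3LYP-D3(BJ)/def2-SVP moves the barrier, counted from the separated molecules, by 0.1 kcal/mol, which counts as about the same, both in electronic energy in the gas phase. Then, set against B3LYP-D3(BJ)/def2-SVP, M06-2X/6-31G(d)//B3LYP-D3(BJ)/def2-SVP raises the barrier, counted from the separated molecules, by 3.7 kcal/mol, both in electronic energy in the gas phase. On the other basis set, set against B3LYP-D3(BJ)/def2-SVP, M06-2X/def2-TZVP//B3LYP-D3(BJ)/def2-SVP raises the barrier, counted from the separated molecules, by 5.8 kcal/mol, both in electronic energy in the gas phase. Finally, set against B3LYP-D3(BJ)/def2-SVP, ωB97X-D/6-311+G(d,p)//B3LYP-D3(BJ)/def2-SVP raises the barrier, counted from the separated molecules, by 5.2 kcal/mol, both in electronic energy in the gas phase.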